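What does this step cost, and what does its saddle point look like: `[H]/N=[C:2](\[C:7]#[CH:4])[CH:9]=C>>[H]/N=[c:2]1\[cH:4][c:7]1[CH:9]=C`?

Let us start with what a forecaster could see, and what it could not. It had the two structures, the list of bonds that change and the name of the method; it had no number from the calculation. So read the structures the way it did. In the open molecule C2 carries three things: the imine nitrogen, the vinyl group through C9, and the ethynyl group through C7, whose triple bond runs to C4, the terminal carbon with its hydrogen. In the closed molecule C2, C4 and C7 make a three-membered ring. C2 keeps its exocyclic imine, C4 keeps its hydrogen, and the vinyl group now stands on C7. Two bonds form and one breaks: C2-C4 forms, C9-C7 forms, and C2-C9 breaks.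

The forecaster reasoned that a three-membered ring with an exocyclic double bond would be costly to build. It thought, mistakenly, that much of the conjugation among the imine, the alkyne and the vinyl group would be given up; in the closed molecule the imine, the ring double bond and the vinyl group are still conjugated. Breaking a carbon-carbon single bond while an alkyne bends should be expensive as well. The pi system of the vinyl group might ease the passage by bridging C2 and C7. The forecaster concluded that the step should run uphill and that the transition state would be late, with the ring largely formed and the vinyl group mostly transferred. It pictured C2-C4 as the advanced bond and expected C9-C7 to form last as the vinyl group swings over. It guessed a figure for the barrier and a length for each of the two forming bonds.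

Now we can turn to the calculation and take one question at a time. Energies are given in electronic energy at ωB97M-V/def2-TZVP//B3LYP-D3(BJ)/def2-SVP in the gas phase, unless something else is named, and a barrier is counted from the minimum at the reactant end of the path. The calculation arrives at a barrier in electronic energy above the minimum at the reactant end of the path at ωB97M-V/def2-TZVP//B3LYP-D3(BJ)/def2-SVP in the gas phase that comes to 81.8 kcal/mol. The blind forecast of 58.0 kcal/mol for the barrier in electronic energy above the minimum at the reactant end of the path at ωB97M-V/def2-TZVP//B3LYP-D3(BJ)/def2-SVP in the gas phase lies 23.8 kcal/mol under the calculated value. The step as a whole carries a reaction energy of 10.7 kcal/mol in electronic energy between the minima at the two ends of the path at ωB97M-V/def2-TZVP//B3LYP-D3(BJ)/def2-SVP in the gas phase.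

Next, the geometry of the two forming bonds. The new bond to the vinyl group stands at a C9-C7 distance of 1.69 Å at the transition state. The forecast of 2.05 Å for C9-C7 is 0.36 Å longer than the calculated value. The bond that closes the ring stands at a C2-C4 distance of 2.61 Å. The forecast of 1.80 Å for C2-C4 is 0.81 Å shorter than the calculated value. For scale, the same two bonds reach a C9-C7 distance of 1.44 Å at the product end of the path and a C2-C4 distance of 1.44 Å. The bond that breaks starts from a C2-C9 distance of 1.48 Å at the reactant end of the path and then stands at a C2-C9 distance of 1.86 Å at the transition state.

Lengths are one measure; how far has each bond come in electronic terms? The bond orders are of Wiberg's kind, in the IAO basis and the charges are IAO charges, at B3LYP-D3(BJ)/def2-SVP. The forming bonds carry a C9-C7 bond order of 0.59 at the transition state and a C2-C4 bond order of 0.13, and the breaking one a C2-C9 bond order of 0.44. Put as progress, C9-C7 has covered 53% of the way to its product bond order, and C2-C4 has covered 11% of the way to its product bond order. The blind forecast that C2-C4 would be the advanced bond does not hold: C9-C7 is ahead of it. For the bond that breaks, C2-C9 has covered 59% of the way to its product bond order. The three forming and breaking bonds have made 41% of their change in bond order on average, with a synchronicity of 0.63 at the transition state. On the look of the saddle point, the blind forecast that the transition state would be late does not hold: the saddle point is central.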